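In `[N-:2]=[N+:1]=[O:3].CC(=O)N(C)C[C:7]#[CH:9]>>CC(=O)N(C)C[c:7]1[o:3][n:1][n:2][cH:9]1`, the alkyne carbon C7 bears a methylene group, and that methylene is attached to a nitrogen that also carries a methyl group and an acetyl group. The terminal alkyne carbon C9 bears only hydrogen. In the other partner, N1 stands in the centre with a formal positive charge, N2 is the terminal nitrogen with a formal negative charge, and O3 is the opposite end. Two bonds form, O3-C7 and N2-C9, and these close a ring of five atoms: O3, N1, N2, C9 and C7.

As drawn, from left to right, this step is a 1,3-dipolar cycloaddition of nitrous oxide to an alkyne.

From the structures alone, the forecaster reasoned that this partner would be a poor one. The forecaster judged that a dipole with electronegative atoms at both ends would pair badly with a plain alkyne in either direction. Its stiff framework was thought to resist the bending required at the transition state. The forecaster thought the alkyne only weakly activated by the amide nitrogen. The forecaster concluded that this poor pairing would decide the height of the barrier. For the overall energy change, the forecaster reasoned that two new sigma bonds in place of two pi bonds would make the step downhill. It judged that the charge-separated dipole would add to that drive. It thought that the weak nitrogen-oxygen single bond and the adjacent nitrogen-nitrogen bond of the ring would reduce the gain.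

For all that follows, unless the sentence names something else, read every energy as electronic energy at ωB97M-V/def2-TZVP on geometries from B3LYP-D3(BJ)/def2-SVP in the gas phase and every barrier as measured from the separated molecules. At the saddle point the reacting atoms form a ring of five atoms. The calculation places this point at a barrier of 27.3 kcal/mol at ωB97M-V/def2-TZVP//B3LYP-D3(BJ)/def2-SVP in the gas phase, in electronic energy, above the separated molecules. The blind forecast of 30.0 kcal/mol for the barrier in electronic energy above the separated molecules at ωB97M-V/def2-TZVP//B3LYP-D3(BJ)/def2-SVP in the gas phase turned out 2.7 kcal/mol too high.

The same saddle point can be quoted in other kinds of energy. Zero-point energy is the vibrational energy that a molecule keeps even in its lowest vibrational state. With that term included, the climb stands at a barrier of 27.9 kcal/mol at ωB97M-V/def2-TZVP//B3LYP-D3(BJ)/def2-SVP in the gas phase, in electronic energy with zero-point energy, above the separated molecules. Enthalpy brings a barrier of 27.3 kcal/mol at ωB97M-V/def2-TZVP//B3LYP-D3(BJ)/def2-SVP in the gas phase, in enthalpy, above the separated molecules. Free energy comes next, with a barrier of 38.2 kcal/mol at ωB97M-V/def2-TZVP//B3LYP-D3(BJ)/def2-SVP in the gas phase, in free energy (harmonic, 1 atm), above the separated molecules. At B3LYP-D3(BJ)/def2-SVP in the gas phase, free energy (harmonic, 1 atm) in place of electronic energy raises the barrier, counted from the separated molecules, by 10.9 kcal/mol. Treating the low modes after Grimme gives a barrier of 38.8 kcal/mol at ωB97M-V/def2-TZVP//B3LYP-D3(BJ)/def2-SVP in the gas phase, in free energy (low modes after Grimme, 1 atm), above the separated molecules. A change of standard state leads to a barrier of 36.3 kcal/mol at ωB97M-V/def2-TZVP//B3LYP-D3(BJ)/def2-SVP in the gas phase, in free energy (harmonic, 1 M), above the separated molecules, and with both treatments the calculation arrives at a barrier of 36.9 kcal/mol at ωB97M-V/def2-TZVP//B3LYP-D3(BJ)/def2-SVP in the gas phase, in free energy (low modes after Grimme, 1 M), above the separated molecules.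

The path ends with a reaction energy of -43.8 kcal/mol at ωB97M-V/def2-TZVP//B3LYP-D3(BJ)/def2-SVP in the gas phase, in electronic energy, between the minima at the two ends of the path. The geometry method yields a reaction energy of -42.3 kcal/mol at B3LYP-D3(BJ)/def2-SVP in the gas phase, in electronic energy, between the minima at the two ends of the path. The two sides also show a reaction energy of -47.9 kcal/mol at ωB97M-V/def2-TZVP//B3LYP-D3(BJ)/def2-SVP in the gas phase, in electronic energy, between the separate, relaxed molecules of the two sides. The blind forecast of -37.0 kcal/mol for the reaction energy in electronic energy between the separate, relaxed molecules of the two sides at ωB97M-V/def2-TZVP//B3LYP-D3(BJ)/def2-SVP in the gas phase turned out 10.9 kcal/mol too high.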